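The ring of `CC(=O)c1ccc([C:1]2=[CH:5][CH2:6][O:8][C:4](=O)[CH2:9]2)cc1` has six atoms: C1, C5, C6, O8, C4 and C9. C1 carries an aryl group with an acetyl group at its para position, and C1 is double-bonded to C5. C9 is a methylene group between C1 and the carbonyl carbon C4. C6 is a methylene group bonded to the ring oxygen O8, and O8 is bonded to that same carbonyl carbon. The step drawn here, read from left to right, is a retro-hetero-Diels-Alder loss of carbon dioxide from a 3,6-dihydro-2-pyranone to a diene. Two ring bonds break, C9-C4 and C6-O8. O8-C4 rises to a double bond, and C4 leaves with its two oxygens as `O=C=O`. In what stays behind, C9-C1 and C5-C6 rise to double bonds and C1-C5 drops to a single bond, giving the diene `[CH2:6]=[CH:5][C:1](=[CH2:9])c1ccc(C(C)=O)cc1`, with the aryl group still on C1.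

How high is the saddle point between these structures? And when a colleague quotes the barrier for this step, which barrier is meant? The level is ωB97M-V/def2-TZVP//B3LYP-D3(BJ)/def2-SVP in the gas phase and the energies are given in electronic energy, unless something else is named; a barrier is counted from the reactant at its lowest located minimum. The starting figure for this step is a barrier in electronic energy above the reactant at its lowest located minimum at ωB97M-V/def2-TZVP//B3LYP-D3(BJ)/def2-SVP in the gas phase that comes to 42.5 kcal/mol.

Now go through the other kinds of energy in turn. Zero-point energy comes next, with a barrier in electronic energy with zero-point energy above the reactant at its lowest located minimum at ωB97M-V/def2-TZVP//B3LYP-D3(BJ)/def2-SVP in the gas phase that comes to 40.2 kcal/mol. Read as a shift for the same saddle point, going from electronic energy to electronic energy with zero-point energy at B3LYP-D3(BJ)/def2-SVP in the gas phase lowers the barrier, counted from the reactant at its lowest located minimum, by 2.3 kcal/mol. The next entry is a barrier in enthalpy above the reactant at its lowest located minimum at ωB97M-V/def2-TZVP//B3LYP-D3(BJ)/def2-SVP in the gas phase that comes to 40.2 kcal/mol. As a shift, going from electronic energy to enthalpy at B3LYP-D3(BJ)/def2-SVP in the gas phase lowers the barrier, counted from the reactant at its lowest located minimum, by 2.3 kcal/mol. Then comes the first free energy, a barrier in free energy (harmonic, 1 atm) above the reactant at its lowest located minimum at ωB97M-V/def2-TZVP//B3LYP-D3(BJ)/def2-SVP in the gas phase that comes to 40.8 kcal/mol. Its shift is plain too: going from electronic energy to free energy (harmonic, 1 atm) at B3LYP-D3(BJ)/def2-SVP in the gas phase lowers the barrier, counted from the reactant at its lowest located minimum, by 1.7 kcal/mol.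

What happens when the low modes are handled differently? The calculation then has a barrier in free energy (low modes after Grimme, 1 atm) above the reactant at its lowest located minimum at ωB97M-V/def2-TZVP//B3LYP-D3(BJ)/def2-SVP in the gas phase that comes to 40.5 kcal/mol. For the shift, going from electronic energy to free energy (low modes after Grimme, 1 atm) at B3LYP-D3(BJ)/def2-SVP in the gas phase lowers the barrier, counted from the reactant at its lowest located minimum, by 2.0 kcal/mol.

One choice remains. The standard state of a free energy for dissolved species is the agreed reference concentration to which every species is referred, whereas a gas is referred to an agreed pressure. With the harmonic treatment, that reference gives a barrier in free energy (harmonic, 1 M) above the reactant at its lowest located minimum at ωB97M-V/def2-TZVP//B3LYP-D3(BJ)/def2-SVP in the gas phase that comes to 40.8 kcal/mol. With the low modes treated as above, the step has a barrier in free energy (low modes after Grimme, 1 M) above the reactant at its lowest located minimum at ωB97M-V/def2-TZVP//B3LYP-D3(BJ)/def2-SVP in the gas phase that comes to 40.5 kcal/mol.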